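Question: how does the carbamoyl group of `C/C(O)=C(/O)NC(N)=O` travel from nitrogen to carbon to give `[H]/N=C(\O)C(C)(O)C(N)=O`, and where on the way does the energy peak?

Start with what is drawn. In the labelled reactant `C/[C:7](O)=[C:2](/O)[NH:1][C:9](N)=O` the carbon C7 carries a methyl group and a hydroxyl group and is doubly bonded to C2. C2 carries a second hydroxyl group and the nitrogen N1. N1 bears one hydrogen and is joined to the carbonyl carbon C9, which also holds an amino group. In the labelled product `[H]/[N:1]=[C:2](\O)[C:7](C)(O)[C:9](N)=O` the carbon C9 sits on C7, and N1 keeps only its hydrogen and C2. Four bonds are involved. C9-C7 forms. N1-C9 breaks. N1-C2 rises to a double bond. C2-C7 drops to a single bond. The reacting atoms N1, C2, C7 and C9 form a ring of four atoms at the transition state.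

What would one expect from these structures alone? The forecaster reasoned that the two hydroxyl groups make C7 a good nucleophile toward C9. It reasoned that N1 would be a reasonable leaving group. The forecaster therefore expected the new carbon-carbon bond to be built while the bond from nitrogen to the carbonyl carbon would release only afterwards. It pictured a single transition state, but the path should show two stages, an addition-like one and then an elimination-like one. The forecaster thought that the small ring, the making of a quaternary carbon and the loss of an amide-like bond would each cost energy, and that the hydroxyl-bearing double bond would take some of that cost away. The transition state should sit midway between the two ends.

Now the path itself, with two conventions stated beforehand. For the energies, barriers are counted from the minimum at the reactant end of the path; unless something else is named they are given in electronic energy, in the gas phase, at B3LYP-D3(BJ)/def2-SVP. For the bonds, the charges are IAO charges and the bond orders are of Wiberg's kind, in the IAO basis.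

Look at the distance between C9 and C7 and at the link from N1 to C9 at the start of the stretch: at 1% of the stretch of the path in which the bonds change the electronic energy at B3LYP-D3(BJ)/def2-SVP in the gas phase is 39.0 kcal/mol above the minimum at the reactant end of the path, with C9-C7 at 2.47 Å (bond order 0.05), N1-C9 at 1.43 Å (1.00).

The next thing to ask is where the top lies and how high it is. In the calculation, the transition state lies at 44% of the stretch of the path in which the bonds change. The climb to it is a barrier in electronic energy above the minimum at the reactant end of the path at B3LYP-D3(BJ)/def2-SVP in the gas phase that comes to 57.0 kcal/mol. A single-point energy on the same geometry yields a barrier in electronic energy above the minimum at the reactant end of the path at ωB97M-V/def2-TZVP//B3LYP-D3(BJ)/def2-SVP in the gas phase that comes to 56.0 kcal/mol. On the height: the blind forecast of 38.0 kcal/mol for the barrier in electronic energy above the minimum at the reactant end of the path at B3LYP-D3(BJ)/def2-SVP in the gas phase was 19.0 kcal/mol too low. As to the place of the top, the blind forecast that the transition state would be central does not hold: judged by how far the bond changes have come, the transition state is early.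

Which of the two sigma bonds carries the change at the top? At the transition state, C9-C7 is further along than N1-C9. The midpoints of the two changes can be located as well: C9-C7 is half changed at 45% of the stretch of the path in which the bonds change, and N1-C9 is half changed at 63% of that stretch. Regarding the sequence, the blind forecast that C9-C7 would change before N1-C9 along the path holds: along the path C9-C7 changes before N1-C9. The forecast that the path would run in two stages does not hold: the path has a single stage.

What remains is the product end, where the same two atom pairs are the ones to look at: at 97% of the stretch of the path in which the bonds change the electronic energy at B3LYP-D3(BJ)/def2-SVP in the gas phase is 23.1 kcal/mol above the minimum at the reactant end of the path, with C9-C7 at 1.58 Å (bond order 0.87), N1-C9 at 2.20 Å (0.10).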